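The two partners as drawn are a nitrone that carries a tert-butyl group on its carbon and a methyl group on its nitrogen, and a terminal alkyne joined to an acetyl group: `CC(C)(C)/[CH:2]=[N+:8](/C)[O-:7].CC(=O)[C:4]#[CH:5]>>CC(=O)[C:4]1=[CH:5][C@H:2](C(C)(C)C)[N:8](C)[O:7]1`. The product is a ring of five atoms that contains an adjacent nitrogen and oxygen and keeps one carbon-carbon double bond. Two bonds form, C2-C5 and O7-C4, and none breaks. For the starting point, at the reactant end of the path the two partners lie side by side in one complex.

In the order reactant end of the path, transition state, product end, the bonds that change have these Wiberg orders (IAO basis, at B3LYP-D3(BJ)/def2-SVP): C2-C5 0.00, 0.39, 1.01; O7-C4 0.00, 0.21, 1.04; C2-N8 1.58, 1.33, 0.97; C5-C4 2.84, 2.46, 1.73; N8-O7 1.26, 1.27, 0.93. C2 is the nitrone carbon that bears the tert-butyl group, C5 is the terminal carbon of the alkyne, and C4 is the alkyne carbon next to the acetyl group; among the bonds that form or break the one furthest along at the transition state is C2-C5, which forms, at 38% of its change in bond order; the one least far along is O7-C4, which forms, at 19%. Over the bonds that form or break (C2-C5 and O7-C4), and not over those that only change their order, the synchronicity at the transition state comes to 0.67; at 1 all of them would have gone through the same share of their change in bond order.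

In e, and once more in the order reactant end of the path, transition state, product end, the labelled atoms bear these IAO charges, at B3LYP-D3(BJ)/def2-SVP: C2 -0.09, -0.03, -0.01; N8 0.28, 0.22, -0.09; O7 -0.54, -0.44, -0.28; C5 -0.19, -0.23, -0.20; C4 -0.06, -0.04, 0.13. O7 is the oxide oxygen of the nitrone, drawn with a formal negative charge and bonded to N8 alone in the reactant, and the largest shift toward positive charge among the labelled atoms on the way to the transition state is O7's: 0.10 e. Most of the shift in charge on the labelled atoms comes after the transition state. In the product the same oxygen stands between N8 and C4 as a member of the ring. The Wiberg orders of an atom's own changing bonds, summed at the reactant end of the path, then at the transition state, then at the product end: O7 (O7-C4 and N8-O7): 1.26, 1.48, 1.97, with a value at the transition state that is neither its lowest nor its highest by as much as 0.10.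

For the passage through the ring of five reacting atoms at the transition state, the calculation gives a barrier of 10.8 kcal/mol in electronic energy above the separated molecules at ωB97M-V/def2-TZVP//B3LYP-D3(BJ)/def2-SVP in the gas phase.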